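The part that moves is one single bond between two rings, and it is the same sort of bond in all your molecules. The step, each time, is a biaryl-type turn through the plane. Every structure and number below came from one calculation route, run the same way for each molecule. The source of both energies and geometries is the neural network potential OrbMol v2. To read a turn like this, find the bond, then find the four ring atoms flanking it, and pair them up across the bond as the rings pass.

In `c1cc(Cl)nc[c:5]1-[c:1]1[c:6]([c:7]([Cl:3])nnc1C)-[c:8]1[c:9]([F:2])ccc[c:4]1F`, case A, C6-C8 links a pyridazine ring to a benzene ring, and a methyl group sits on the far side of the pyridazine. Of the four atoms beside the axis of case A, C4 bears a fluorine, C9 bears a fluorine, C7 bears a chlorine and C1 bears an aryl ring. In the flat form of case A C7 lines up with C9, and C1 with C4. At the saddle point, where C7 of case A meets C9, Cl3···F2 is down to 2.62 Å. At the start the twist of one ring against the other of case A is about 75°, at the saddle point 5°, at the end about 70°. C1-C5 of case A turns as well on the way.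

Next take `[c:15]1([c:17](Cl)cc(c[cH:14]1)Cl)-[n:11]1[c:10](-[c:16]2ccc(cc2)Cl)nc(C(N2CCN(CC2)c2cccc(c2)C(F)(F)F)=O)[n:13]1`, case B, where N11-C15 links a triazole ring, through its nitrogen, to a benzene ring, with a carbonyl group on the triazole leading to a piperazine ring. Around N11-C15 of case B, C10 bears an aryl ring, N13 is bare, C17 bears a chlorine and C14 bears a hydrogen. At the saddle point C10 of case B faces C14 and N13 faces C17. Where C10 of case B passes C14, the nearest approach is C16···H14 at 2.23 Å. The twist about N11-C15 of case B moves from about 70° through 1° at the saddle to about 75°. A turn about C10-C16 of case B comes with the motion.

Last comes `c1c[c:23](ccc1Cl)-[c:18]1[c:20](-[c:19]2[cH:21]cc(Cl)c[c:24]2[Cl:25])[n:22]c(o1)C(=O)NN1CCCCC1`, case C, where C19-C20 links an oxazole ring to a benzene ring, with a carbonyl group on the oxazole leading through a nitrogen-nitrogen link to a piperidine ring. Next to the axis of case C, C24 bears a chlorine, C21 bears a hydrogen, C18 bears an aryl ring and N22 is bare. In the flat form of case C C24 lines up with N22, and C21 with C18. Where C24 of case C passes N22, the nearest approach is Cl25···N22 at 2.92 Å. The twist of one ring against the other of case C reads 1° in the transition structure, against about 70° at the start and about 75° at the end. C18-C23 of case C turns as well on the way.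

Now for the energies, and a word on where they come from. The potential was fitted to ωB97M-V/def2-TZVPD. You asked one thing: how do the barriers rank? The measure is gas-phase electronic energy, from the first minimum. The turn in the first drawing takes a climb of 35.7 kcal/mol to the saddle point for case A. One starting conformer of each molecule was followed. The second drawing needs a climb of 12.4 kcal/mol to the saddle point for case B, and the third needs a 7.2 kcal/mol barrier for case C. The end minus the start of case A comes to 0.0 kcal/mol, and the two count as level, and the second minimum of case B sits 1.1 kcal/mol above the first. Each molecule has a single computed transition state here, and others may exist. The end of case C lies at 0.0 kcal/mol against the start, which counts as level. The barriers rise in the order case C, case B, case A. Keep the whole drawings in view when you read that order: case A carries its methyl group, case B its piperazine ring and case C its piperidine ring. The molecules differ in more than the groups next to the axis.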